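Let us put the step on the board: `C/[C:3](C1CC1)=[S+:2]\[O-:5].C[C:7]#[C:1]Br>>C[C@@:3]1(C2CC2)[S:2][O:5][C:1](Br)=[C:7]1C`. On the first partner, C3 carries a methyl group and a cyclopropyl ring and is double-bonded to S2. S2 bears the positive formal charge, and the O5 attached to it bears the negative one. On the second partner, C7 carries a methyl group and C1 carries the bromine, with a triple bond between these two carbons. Two bonds form, C3-C7 and O5-C1. C3-S2 is double on the left and single on the right, and C7-C1 is triple on the left and double on the right. The product is a five-membered ring of C3, S2, O5, C1 and C7.

The step drawn here, read from left to right, is a 1,3-dipolar cycloaddition of a sulfine (a thiocarbonyl oxide) to an alkyne.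

We have three things to ask. How high is the barrier of this step? From which starting point do we count it? How far does the number move when we keep the structures and change the level of theory?

Before any number, we fix the convention: energies are given in electronic energy at ωB97M-V/def2-TZVP//B3LYP-D3(BJ)/def2-SVP in the gas phase, unless something else is named, and a barrier is counted from the separated molecules. The calculation gives this step a 26.2 kcal/mol barrier in electronic energy above the separated molecules at ωB97M-V/def2-TZVP//B3LYP-D3(BJ)/def2-SVP in the gas phase. The two molecules also sit in a complex at the reactant end of the path, a minimum of its own, and from there the same saddle point carries a 30.1 kcal/mol barrier in electronic energy above the complex of the two partners at ωB97M-V/def2-TZVP//B3LYP-D3(BJ)/def2-SVP in the gas phase.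

How far apart do the two zeros lie for the geometries themselves? Counted from the complex of the two partners the barrier in electronic energy at B3LYP-D3(BJ)/def2-SVP in the gas phase is 5.8 kcal/mol higher than counted from the separated molecules. Keep basis-set superposition in mind: with a double-zeta basis, partners that sit close use each other's basis functions, so the complex and the saddle point both come out a few kcal/mol too low relative to the separated molecules.

Now we leave the starting point and turn to the level of theory, with the separated molecules as our zero again. With the saddle point and the minima on both sides kept as optimised at B3LYP-D3(BJ)/def2-SVP, the barrier in electronic energy above the separated molecules in the gas phase comes to 16.4 kcal/mol at B3LYP-D3(BJ)/def2-SVP, 15.5 kcal/mol at B3LYP-D3(BJ)/6-31G(d), 19.3 kcal/mol at M06-2X/6-31G(d), 16.9 kcal/mol at PBE0-D3(BJ)/def2-SVP and 26.2 kcal/mol at ωB97M-V/def2-TZVP.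

Next we take the levels one at a time against the one that produced the geometries. Here is our first pair: set against B3LYP-D3(BJ)/def2-SVP, B3LYP-D3(BJ)/6-31G(d)//B3LYP-D3(BJ)/def2-SVP moves the barrier, counted from the separated molecules, by 0.9 kcal/mol, which counts as about the same, both in electronic energy in the gas phase. The second pair on the board runs like this: set against B3LYP-D3(BJ)/def2-SVP, M06-2X/6-31G(d)//B3LYP-D3(BJ)/def2-SVP raises the barrier, counted from the separated molecules, by 2.9 kcal/mol, both in electronic energy in the gas phase. And for the third pair, set against B3LYP-D3(BJ)/def2-SVP, PBE0-D3(BJ)/def2-SVP//B3LYP-D3(BJ)/def2-SVP moves the barrier, counted from the separated molecules, by 0.5 kcal/mol, which counts as about the same, both in electronic energy in the gas phase.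

Where does the step lead? The path ends in a reaction energy in electronic energy between the minima at the two ends of the path at ωB97M-V/def2-TZVP//B3LYP-D3(BJ)/def2-SVP in the gas phase that comes to -47.8 kcal/mol. We also note a reaction energy in electronic energy between the minima at the two ends of the path at B3LYP-D3(BJ)/def2-SVP in the gas phase that comes to -55.5 kcal/mol.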